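`CC[C:9]#[N+:8][CH2-:1].N#CC[N:3]=[CH2:6]`

Two bonds have to be made, C9-C6 and C1-N3, in the reaction `CC[C:9]#[N+:8][CH2-:1].N#CC[N:3]=[CH2:6]>>CC[C:9]1=[N:8][CH2:1][N:3](CC#N)[CH2:6]1`. The step drawn here, read from left to right, is a 1,3-dipolar cycloaddition of a nitrile ylide to an imine. The nitrile ylide `[CH2-:1][N+:8]#[C:9]CC` reacts through a chain of three atoms: C1 is a methylene end with a formal negative charge, N8 carries a formal positive charge, and C9 bears an ethyl group and is joined to N8 by a triple bond. The imine `[CH2:6]=[N:3]CC#N` reacts through its carbon-nitrogen double bond: C6 is a methylene end, and N3 bears a cyanomethyl group. The new bond C9-C6 joins the ethyl-bearing carbon of the ylide to the methylene end of the imine, and the new bond C1-N3 joins the methylene end of the ylide to the imine nitrogen. C6-N3 drops to a single bond. The product `CC[C:9]1=[N:8][CH2:1][N:3](CC#N)[CH2:6]1` has a ring of five atoms and carries neither of the formal charges of the ylide. In this ring, C9 is doubly bonded to N8, and N3 has three carbon neighbours: C1, C6 and the methylene carbon of the cyanomethyl group. A reaction energy is the difference between the separate, relaxed molecules of the two sides; one set of geometries, optimised at B3LYP-D3(BJ)/def2-SVP, serves both levels; the energies are electronic, in the gas phase. At B3LYP-D3(BJ)/def2-SVP this step's reaction energy is -66.5 kcal/mol; at ωB97M-V/def2-TZVP it is -71.3 kcal/mol; the shift is -4.8 kcal/mol. Over 45 counted steps of this class, shifts run from -5.6 kcal/mol to -3.9 kcal/mol in eight cases of ten, with a median of -4.8 kcal/mol; this step is among those counted and lies inside that span. Given a further step of the class, the estimate of the reaction energy at ωB97M-V/def2-TZVP is the value at B3LYP-D3(BJ)/def2-SVP less 4.8 kcal/mol, usually to within 0.9 kcal/mol (how far the span above reaches from its median); such a margin covers the move from one level to the other and says nothing of the error left at the second. Worked on this step, -66.5 kcal/mol less 4.8 kcal/mol makes -71.3 kcal/mol: the value at ωB97M-V/def2-TZVP, to the tenth.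

How often such an estimate holds was counted on some computed cases of the class; for further cases it may hold less often.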